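`F[B-:4](F)([CH2:5][CH:8]=[CH2:6])[N+:3](C1CCC1)=[CH2:2]`

Boron B4 carries two fluorines and an allyl group, attached through the methylene end C5, and it is also bonded to N3. N3 carries a cyclobutyl group and is doubly bonded to the methylene carbon C2. The drawing puts a formal positive charge on N3 and a formal negative charge on B4. The reaction as drawn is `F[B-:4](F)([CH2:5][CH:8]=[CH2:6])[N+:3](C1CCC1)=[CH2:2]>>F[B:4](F)[N:3](C1CCC1)[CH2:2][CH2:6][CH:8]=[CH2:5]`. As drawn, from left to right, this step is a transfer of the allyl group from boron to the imine carbon within the adduct of an allylborane with an imine, over a ring of six, giving an aminoborane.

The other end of the allyl group, the terminal alkene carbon C6, is the atom that bonds to the imine carbon: C6-C2 forms. C5-B4 breaks, and that takes the allyl group off boron. Within the allyl unit, C6-C8 drops to a single bond and C8-C5 rises to a double bond. N3-C2 drops to a single bond. At the saddle point the ring of six is a chair. The new product carries no formal charges: B4 is left with its two fluorines and N3, and C2 now bears a chain through C6 and C8 that ends in the terminal methylene C5.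

Geometries from B3LYP-D3(BJ)/def2-SVP; on them electronic energies in the gas phase, barriers from the reactant at its lowest located minimum. The barrier of this step: 9.1 kcal/mol at M06-2X/def2-TZVP; 9.8 kcal/mol at ωB97M-V/def2-TZVP; the move, +0.7 kcal/mol. In its class the 192 steps computed alike have a median move of +0.9 kcal/mol; eight of ten of those steps lie between +0.5 kcal/mol and +1.2 kcal/mol: this step lies inside that span. The class's median added to the barrier at M06-2X/def2-TZVP estimates the barrier at ωB97M-V/def2-TZVP for a next step computed alike, 0.4 kcal/mol being the allowance: among the steps counted the allowance covered eight of ten or more. By themselves this step's two barriers differ by 0.7 kcal/mol; adding the median gives 10.0 kcal/mol and leaves 0.2 kcal/mol: within the allowance. This step does not belong to the 192 steps counted.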